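In `O=[C:1]([N:6]=[N+:3]=[N-:8])[C:9](F)(F)F>>[N:8]#[N:3].O=[C:1]=[N:6][C:9](F)(F)F` the carbonyl carbon C1 carries three groups: the carbonyl oxygen, the trifluoromethyl group through its carbon C9, and the azide chain through N6. That chain runs N6, N3, N8, with a formal positive charge on the central atom N3 and a formal negative charge on the terminal atom N8. C9 bears three fluorine atoms and has C1 as its one other neighbour in the reactant `[N-:8]=[N+:3]=[N:6][C:1](=O)[C:9](F)(F)F`. N6 has two neighbours, C1 and N3, and the molecule holds no hydrogen at all. Comparing the two sides atom by atom gives the bond changes. On the right, N3 and N8 stand apart as dinitrogen, `[N:8]#[N:3]`, so N6-N3 breaks. In the isocyanate `O=[C:1]=[N:6][C:9](F)(F)F`, N6 has C9 as its neighbour in place of N3, so C9-N6 forms. C1 no longer carries the trifluoromethyl group, so C9-C1 breaks. The two carbons, directly joined on the left, are linked through N6 on the right. C1 keeps its oxygen and its link to N6, and C1-N6 rises to a double bond. N3-N8, drawn as a double bond in the reactant, rises to a triple bond. The trifluoromethyl group has thus shifted from the carbon C1 to the neighbouring nitrogen N6, and its three fluorine atoms stay on C9 throughout. Two bonds break and one forms, while the carbon-oxygen bond is drawn as a double bond on both sides. All of this belongs to one step, so a single saddle point separates the reactant from the two products. The question for the calculation is how high that saddle point stands above the reactant. Energies are electronic, at B3LYP-D3(BJ)/def2-SVP; the barrier is counted from the minimum at the reactant end of the path; each number in a solvent rests on single points at the gas-phase geometries and is set against the gas phase; 0.5 kcal/mol or less counts as about the same. The calculation finds a barrier of 41.0 kcal/mol in the gas phase. In acetonitrile the conductor-like model lowers the barrier by 0.1 kcal/mol and SMD raises it by 0.4 kcal/mol: both count as about the same as in the gas phase. In toluene the conductor-like model leaves the barrier unchanged to the tenth of a kcal/mol and SMD raises it by 0.2 kcal/mol: both count as about the same as in the gas phase. Acetonitrile and toluene leave the barrier about where the other does, 0.1 kcal/mol apart, both in the conductor-like model. Charges are IAO charges. The labelled atoms are the carbonyl carbon C1, the three azide nitrogens N6, N3 and N8 and the trifluoromethyl carbon C9; at them C9-N6 forms, C9-C1 and N6-N3 break, C1-N6 rises to a double bond and N3-N8 rises to a triple bond. The labelled atoms bear 0.32 e less charge, whatever its sign, at the transition state than at the reactant end of the path. In every 100 steps computed alike whose labelled atoms bear over 0.10 e less charge, signs aside, at the transition state, acetonitrile in the conductor-like model lowers the barrier in 31, raises it in 34 and leaves it about the same in 35: this step belongs to the 35 with about the same barrier; in SMD acetonitrile leaves this step's barrier about the same. On the same geometries the more reliable ωB97M-V/def2-TZVP gives this step a gas-phase barrier of 32.4 kcal/mol.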